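The methoxymethyl member: `COC[C:7]1=[CH:9][C:4](=O)[C@H:1]1[Si](C)(C)C>>COC/[C:7]([CH:9]=[C:4]=O)=[CH:1]/[Si](C)(C)C`. The cyanomethyl member: `C[Si](C)(C)[C@@H:1]1[C:4](=O)[CH:9]=[C:7]1CC#N>>C[Si](C)(C)/[CH:1]=[C:7](/CC#N)[CH:9]=[C:4]=O`.

The two reactions shown share their class: either one, taken from left to right as drawn, is an electrocyclic ring opening of a cyclobutenone to a vinylketene.

The methoxymethyl member and the cyanomethyl member share their reacting core: on the left-hand side stands a cyclobutenone, a four-membered ring with a ketone and one ring double bond, and a trimethylsilyl group on its saturated carbon. The ring reads C1, C4, C9, C7. C1 carries the silyl group and a hydrogen, C4 is the carbonyl carbon, C9 carries a hydrogen, and C7 carries the side chain, with a double bond to C9 and a single bond to C1. On the right-hand side stands an open chain, a vinylketene with the silyl group on an alkene end. In both reactions C4-C1 breaks, which opens the ring. C4-C9 rises to a double bond, giving C4 one double bond to C9 and one to oxygen. C7-C1 rises to a double bond, and C9-C7 drops to a single bond. The one group that is changed sits directly on C7, an atom whose bonds change, on both sides of each reaction. In the methoxymethyl member it is a methylene carrying a methoxy group, in the cyanomethyl member a methylene carrying a cyano group; the methylene carbon is the link to C7 in each.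

Which member has the lower, that is the more negative, reaction energy is said only for differences above 1.0 kcal/mol; the structures of reactants and products were optimised once, at B3LYP-D3(BJ)/def2-SVP, and both levels use them; neither the kind of energy nor the medium changes: each number is an electronic reaction energy in the gas phase; both reaction energies are defined alike: the difference between the reactant and the product, each at its lowest located minimum, with the left-hand side subtracted.

Taken at B3LYP-D3(BJ)/def2-SVP, the reaction energy is -3.9 kcal/mol in the methoxymethyl member's case and -1.6 kcal/mol in the cyanomethyl member's; the difference comes to 2.3 kcal/mol, and the lower value belongs to the methoxymethyl member.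

At ωB97M-V/def2-TZVP, -2.5 kcal/mol is computed as the reaction energy of the methoxymethyl member, -0.2 kcal/mol as that of the cyanomethyl member: a difference of 2.3 kcal/mol, and the methoxymethyl member lies lower.

Run the cyanomethyl member's reaction forwards and the methoxymethyl member's backwards, on paper: the energy of that exchange is the cyanomethyl member's reaction energy less the methoxymethyl member's.

The shifts from B3LYP-D3(BJ)/def2-SVP to ωB97M-V/def2-TZVP are +1.4 kcal/mol (the methoxymethyl member) and +1.4 kcal/mol (the cyanomethyl member): the difference stays at +2.3 kcal/mol, the same to the tenth.

For 350 pairs from 307 reactions of the class, the median sizes are 2.2 kcal/mol for the shift of a reaction energy and 0.8 kcal/mol for the change of a difference; in eight pairs out of ten the change stays at 1.4 kcal/mol or less; ranking is possible at B3LYP-D3(BJ)/def2-SVP for 259 pairs: at ωB97M-V/def2-TZVP the ranking comes out the same in 214, opposite in none, too close to call in 45; this pair is part of that count.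

Given a further pair from this class, the difference at B3LYP-D3(BJ)/def2-SVP serves as the estimate at ωB97M-V/def2-TZVP, to within 1.4 kcal/mol eight times out of ten; the ranking is kept in 214 of 259 ranked pairs; single reaction energies are shifted at least twice as much, 2.2 kcal/mol against 0.8 kcal/mol in the median; whether either level is right in itself, these counts do not say.

In this pair the difference is the same to the tenth at both settings, within the rule's 1.4 kcal/mol; at B3LYP-D3(BJ)/def2-SVP as at ωB97M-V/def2-TZVP, the lower reaction energy belongs to the methoxymethyl member.

How often such an estimate holds was counted on some computed cases of the class; for further cases it may hold less often.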